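A: Start at the reactant end of the path, where every bond stands as drawn on the left of this reaction: `c1ccc(O/[CH:3]=[CH:9]/[CH2:1][SiH3:8])cc1>>c1ccc(O[C@@H:3]([SiH3:8])[CH:9]=[CH2:1])cc1`.
B: Read the left side for me.
A: A benzene ring carries an oxygen, and that oxygen is bonded to C3. C3 is joined by a double bond to C9, and C9 by a single bond to C1, a methylene carbon. C1 holds the silyl group, with Si8 as its silicon atom.
B: Now the right side.
A: Si8 is bonded to C3, which still holds the oxygen and is now a stereocentre. C9 and C1 are joined by a double bond at the end of the chain, and C9 is bonded to C3 by a single bond. The benzene ring and its oxygen are drawn alike on both sides.
As drawn, from left to right, this step is a 1,3-silyl shift of an allylsilane.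
B: Name the bonds that have to change.
A: Si8-C1 breaks and Si8-C3 forms. C1-C9 rises to a double bond, and C9-C3 drops to a single bond. C1 and C3 are both bonded to C9, so the chain of three carbons stays whole and Si8 changes its carbon.
B: State the conventions for the numbers.
A: Barriers are counted from the minimum at the reactant end of the path; unless something else is named they are given in electronic energy, in the gas phase, at B3LYP-D3(BJ)/def2-SVP, and charges are IAO charges and bond orders are Wiberg bond orders in the IAO basis. Along the path the bonds change in one stage.
B: Take Si8 and its distances to C3 and C1 at the start of the stretch where the bonds change. Where do they stand?
A: At 2% of the stretch of the path in which the bonds change the electronic energy at B3LYP-D3(BJ)/def2-SVP in the gas phase is 23.7 kcal/mol above the minimum at the reactant end of the path, with Si8-C3 at 2.73 Å (bond order 0.05), Si8-C1 at 1.94 Å (0.84).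
B: Now the top of the path. Where does the transition state lie?
A: The transition state lies at 51% of the stretch of the path in which the bonds change.
B: How high is it?
A: The calculation gives a barrier in electronic energy above the minimum at the reactant end of the path at B3LYP-D3(BJ)/def2-SVP in the gas phase that comes to 53.4 kcal/mol. Beside it stands a barrier in electronic energy above the minimum at the reactant end of the path at ωB97M-V/def2-TZVP//B3LYP-D3(BJ)/def2-SVP in the gas phase that comes to 51.7 kcal/mol.
B: How far have the bond changes come at that saddle point?
A: Judged by how far the bond changes have come at the transition state, 52% on average (under 40% early, over 60% late), the transition state is central; the per cent of the stretch says where it lies on the way, which is another measure.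
B: Back to Si8. Where do Si8-C3 and Si8-C1 stand on the product side of the transition state?
A: At 76% of the stretch of the path in which the bonds change the electronic energy at B3LYP-D3(BJ)/def2-SVP in the gas phase is 41.6 kcal/mol above the minimum at the reactant end of the path, with Si8-C3 at 2.10 Å (bond order 0.63), Si8-C1 at 2.58 Å (0.08). The point at 76% of that stretch is not the path's end: its energy stands 33.5 kcal/mol above the minimum at the product end of the path. Next comes an 8.1 kcal/mol reaction energy in electronic energy between the minima at the two ends of the path at B3LYP-D3(BJ)/def2-SVP in the gas phase.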